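`F/[CH:9]=[CH:7]/[CH:8]=[CH2:4].C[C:5](C)=[CH:1]C(=O)C(F)(F)F`

Let us start with what stands on the atoms that are going to react. In the four-carbon chain, C9 carries a fluorine and C4 is a methylene end; in the second molecule, C5 carries two methyl groups and its doubly bonded neighbour C1 carries the trifluoroacetyl group. We write the step out on the board: `F/[CH:9]=[CH:7]/[CH:8]=[CH2:4].C[C:5](C)=[CH:1]C(=O)C(F)(F)F>>C[C:5]1(C)[CH2:4][CH:8]=[CH:7][C@H:9](F)[C@@H:1]1C(=O)C(F)(F)F`. C4-C5 forms and C9-C1 forms, so a ring of six atoms closes in the product. C8-C7 rises to a double bond, and C4-C8, C7-C9 and C5-C1 each drop to a single bond. The step drawn here, read from left to right, is a Diels-Alder reaction.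

We locate the saddle point and the minima on both sides at B3LYP-D3(BJ)/def2-SVP, and every other level is a single point on those geometries. At the saddle point the reacting atoms form a ring of six atoms, and the shape is endo, with the trifluoroacetyl group as the reference group. How high does this saddle point stand above the two separated molecules? What do the other levels give for it? And how large is each difference? Unless the sentence names something else, read every energy as electronic energy at B3LYP-D3(BJ)/def2-SVP in the gas phase and every barrier as measured from the separated molecules. The calculation finds a 12.7 kcal/mol barrier above the separated molecules, in electronic energy at B3LYP-D3(BJ)/def2-SVP in the gas phase.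

Let us take the remaining levels by name, and under each name one basis set after the other. First on the board goes an 11.1 kcal/mol barrier above the separated molecules, in electronic energy at PBE0-D3(BJ)/def2-SVP//B3LYP-D3(BJ)/def2-SVP in the gas phase. Beside it we write a 15.3 kcal/mol barrier above the separated molecules, in electronic energy at PBE0-D3(BJ)/def2-TZVP//B3LYP-D3(BJ)/def2-SVP in the gas phase. The next name brings a 16.3 kcal/mol barrier above the separated molecules, in electronic energy at ωB97X-D/def2-SVP//B3LYP-D3(BJ)/def2-SVP in the gas phase. Its second entry is a 21.2 kcal/mol barrier above the separated molecules, in electronic energy at ωB97X-D/def2-TZVP//B3LYP-D3(BJ)/def2-SVP in the gas phase. We close the barriers with a 19.2 kcal/mol barrier above the separated molecules, in electronic energy at M06-2X/def2-TZVP//B3LYP-D3(BJ)/def2-SVP in the gas phase.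

Now the reaction energies, in the same order. We open with a reaction energy of -38.2 kcal/mol between the separate, relaxed molecules of the two sides, in electronic energy at B3LYP-D3(BJ)/def2-SVP in the gas phase. Next come a reaction energy of -47.2 kcal/mol between the separate, relaxed molecules of the two sides, in electronic energy at PBE0-D3(BJ)/def2-SVP//B3LYP-D3(BJ)/def2-SVP in the gas phase and a reaction energy of -39.9 kcal/mol between the separate, relaxed molecules of the two sides, in electronic energy at PBE0-D3(BJ)/def2-TZVP//B3LYP-D3(BJ)/def2-SVP in the gas phase. Then we write a reaction energy of -46.4 kcal/mol between the separate, relaxed molecules of the two sides, in electronic energy at ωB97X-D/def2-SVP//B3LYP-D3(BJ)/def2-SVP in the gas phase and a reaction energy of -38.1 kcal/mol between the separate, relaxed molecules of the two sides, in electronic energy at ωB97X-D/def2-TZVP//B3LYP-D3(BJ)/def2-SVP in the gas phase. The step's energies end with a reaction energy of -38.4 kcal/mol between the separate, relaxed molecules of the two sides, in electronic energy at M06-2X/def2-TZVP//B3LYP-D3(BJ)/def2-SVP in the gas phase.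

What separates each barrier from the one at the level of the geometry? Going through the names once more, from B3LYP-D3(BJ)/def2-SVP to PBE0-D3(BJ)/def2-SVP//B3LYP-D3(BJ)/def2-SVP the barrier, counted from the separated molecules, falls by 1.6 kcal/mol; both barriers are in electronic energy in the gas phase. Next, from B3LYP-D3(BJ)/def2-SVP to PBE0-D3(BJ)/def2-TZVP//B3LYP-D3(BJ)/def2-SVP the barrier, counted from the separated molecules, rises by 2.6 kcal/mol; both barriers are in electronic energy in the gas phase. Then, from B3LYP-D3(BJ)/def2-SVP to ωB97X-D/def2-SVP//B3LYP-D3(BJ)/def2-SVP the barrier, counted from the separated molecules, rises by 3.6 kcal/mol; both barriers are in electronic energy in the gas phase. For the second basis set under that name, from B3LYP-D3(BJ)/def2-SVP to ωB97X-D/def2-TZVP//B3LYP-D3(BJ)/def2-SVP the barrier, counted from the separated molecules, rises by 8.5 kcal/mol; both barriers are in electronic energy in the gas phase. Finally, from B3LYP-D3(BJ)/def2-SVP to M06-2X/def2-TZVP//B3LYP-D3(BJ)/def2-SVP the barrier, counted from the separated molecules, rises by 6.5 kcal/mol; both barriers are in electronic energy in the gas phase.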